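`C/[CH:8]=[CH:5]/[CH:6]=[CH2:2].O=C1N(C2CC2)C(=O)[CH:3]=[CH:1]1`

Look at the two molecules the way somebody without a computer would. The forecaster thought at once of a cycloaddition in which one molecule hands electron density to the other. It reasoned that the ring alkene flanked by two carbonyl groups should pull density toward itself, and that the methyl group should make the open-chain molecule a slightly better giver. A barrier of middling height was expected from that pairing. The forecaster argued that bringing two molecules into one should add a free-energy penalty on top of the electronic barrier, and it reasoned toward its figure for the barrier that way.

What about the two new bonds? The forecaster reasoned that the methyl group on C8 should get in the way of C8-C3, and that it should also polarise the chain so that C2 would be the more nucleophilic end. It therefore expected C2-C1 to be the shorter of the two contacts at the saddle point. Both contacts were expected to be still distant from a full bond. The forecaster judged that about the middle of the bonding change would have been reached there, so it guessed a central transition state.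

Now let us name things properly before any number comes in: partner A is `[CH2:2]=[CH:6]/[CH:5]=[CH:8]/C`, which bears C2, C5, C6 and C8, and partner B is `O=C1[CH:1]=[CH:3]C(=O)N1C1CC1`, which bears C1 and C3. The full reaction is `C/[CH:8]=[CH:5]/[CH:6]=[CH2:2].O=C1N(C2CC2)C(=O)[CH:3]=[CH:1]1>>C[C@H:8]1[CH:5]=[CH:6][CH2:2][C@@H:1]2C(=O)N(C3CC3)C(=O)[C@H:3]12`. From the drawing you can read that C2-C1 forms and C8-C3 forms, which closes a new ring onto the imide ring. In the same step C6-C5 rises to a double bond, while C2-C6 drops to a single bond, C5-C8 drops to a single bond and C1-C3 drops to a single bond. The reacting atoms form a ring of six atoms at the transition state, and the arrangement treated is the exo one. On the course of the path, the path runs in one stage.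

How long are the new contacts at the saddle point? Take the methylene end of partner A: the optimised structure has C2-C1 at 2.20 Å at the transition state. The forecast of 2.13 Å for C2-C1 is 0.07 Å shorter than the calculated value and counts as a hit. Then the methyl-bearing end, where the same structure shows C8-C3 at 2.37 Å. For this second contact, the forecast of 2.32 Å for C8-C3 is 0.05 Å shorter than the calculated value and counts as a hit.

How high is the climb? You need a convention for the energies, and it is this: barriers are counted from the separated molecules; unless something else is named they are given in free energy (harmonic, 1 atm), in the gas phase, at ωB97M-V/def2-TZVP//B3LYP-D3(BJ)/def2-SVP. A look at the electronic side comes out as a barrier in electronic energy above the separated molecules at B3LYP-D3(BJ)/def2-SVP in the gas phase that comes to 5.9 kcal/mol. The quantity that was asked for is another one, and the calculation finds a barrier in free energy (harmonic, 1 atm) above the separated molecules at ωB97M-V/def2-TZVP//B3LYP-D3(BJ)/def2-SVP in the gas phase that comes to 28.8 kcal/mol. On that height: the blind forecast of 26.0 kcal/mol for the barrier in free energy (harmonic, 1 atm) above the separated molecules at ωB97M-V/def2-TZVP//B3LYP-D3(BJ)/def2-SVP in the gas phase lies 2.8 kcal/mol under the calculated value.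

Where along the way does the saddle point stand? To answer you need a measure of bonding: by bond order is meant the Wiberg bond order in the IAO basis, by charge the IAO charge, at B3LYP-D3(BJ)/def2-SVP. With that measure, C2-C1 has covered 37% of the way to its product bond order at the transition state, and C8-C3 has covered 30% of the way to its product bond order. Averaged over both, the two forming bonds have made 33% of their change in bond order on average. As to the position, the blind forecast that the transition state would be central does not hold: the transition state is early.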